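`N(c1[c:1]([O-:2])cccn1)C(COc1ccc(Cl)c2c1cccc2)=O.[CH3:4][Cl:7]`

Two bonds are at stake in this step, O2-C4 and C4-Cl7, and their atoms carry these labels in the reaction as drawn: `N(c1[c:1]([O-:2])cccn1)C(COc1ccc(Cl)c2c1cccc2)=O.[CH3:4][Cl:7]>>c1c(OCC(Nc2[c:1](cccn2)[O:2][CH3:4])=O)c2c(cccc2)c(c1)Cl.[Cl-:7]`. The new bond O2-C4 forms and C4-Cl7 breaks, which leaves chloride as one product and a methoxy group on C1 in the other. O2 bears the formal negative charge of the substrate, and C4 is the carbon of the chloromethane. The step is a halide displacement at carbon by an aryloxide.

How high is the saddle point between these two sides, and does one figure answer that? Which kind of energy is being quoted, and from where is it counted? Both energies and geometries were taken from OrbMol v2 (a neural network potential). For what follows, the scale is gas-phase electronic energy, from the isolated molecules, save where noted. On this footing this step has a barrier of 9.0 kcal/mol in electronic energy above the separated molecules. The path started from a single starting conformer.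

The next kind of energy that the calculation offers is free energy, with its low modes treated after Grimme. In that treatment each vibration's entropy lies between that of a harmonic oscillator and that of a free rotor, the softer the vibration the closer to the rotor, while zero-point energy and enthalpy stay harmonic. In free energy (Grimme's treatment of low modes, at 298 K and 1 atm), the barrier counted from the separated molecules lies 11.4 kcal/mol higher than in electronic energy. The same saddle point now carries a barrier of 20.4 kcal/mol in free energy above the isolated molecules.

What happens to these figures if the two partners are taken as one pair at the zero of the count? The electronic barrier is 7.9 kcal/mol higher from the complex of both partners than from the separated molecules. Here this step has a barrier of 16.9 kcal/mol in electronic energy above the partners' complex. Its counterpart for the other kind of energy is a barrier of 18.7 kcal/mol in free energy above the complex of the two partners. The potential was built to copy ωB97M-V/def2-TZVPD.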